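For the step `[H]/[N:3]=[C:5](C)/[C:8](C)=[CH:6]/O.C[CH3:7]>>C/[C:5]([NH2:3])=[C:8](\C)[CH:6](O)[CH2:7]C`, what does the barrier come to in two kinds of calculation, and what is to be allowed for on a next step of its class? A class here gathers steps in which the same bonds change; in this step a carbon-carbon bond forms, a hydrogen-nitrogen bond forms, a carbon-hydrogen bond breaks, a carbon-carbon single bond becomes a double bond, a carbon-carbon double bond becomes a single bond and a carbon-nitrogen double bond becomes a single bond; its fellow members are steps that start from two molecules, from a public data set, recomputed here. The class takes in which changing bonds share an atom and leaves out all else in a structure; in size the members go up to 9 non-hydrogen atoms.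

C6-C7 and N3-H7 have to be made, and C7-H7 has to be broken. The unsaturated reactant `[H]/[N:3]=[C:5](C)/[C:8](C)=[CH:6]/O` is an open chain of N3, C5, C8 and C6, drawn with C5-N3 and C6-C8 double and C8-C5 single. N3 bears one hydrogen, C5 and C8 each bear a methyl group, and C6 bears one hydrogen and a hydroxyl group. The other reactant, ethane `C[CH3:7]`, offers C7, a carbon bonded to the second methyl group of the molecule and carrying H7 among its three hydrogens. At the saddle point N3, C5, C8, C6, C7 and H7 form a ring of six atoms. C5-N3 drops to a single bond, C8-C5 rises to a double bond and C6-C8 drops to a single bond. The product `C[CH2:7][CH:6](O)/[C:8](C)=[C:5](/C)[NH2:3]` carries an amino group on C5, made up of N3, H7 and the hydrogen that N3 bore from the start. On C6 it carries an ethyl group with C7 as its methylene end, beside the hydroxyl group and one hydrogen.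

Counted from the separated molecules: electronic energies, gas phase, geometries from B3LYP-D3(BJ)/def2-SVP throughout. From M06-2X/def2-TZVP to ωB97M-V/def2-TZVP this step's barrier goes from 47.1 kcal/mol to 48.0 kcal/mol: by +0.9 kcal/mol. Of its class 51 steps are computed alike: for them that move has a median of +0.7 kcal/mol, and eight of ten lie between -0.1 kcal/mol and +1.1 kcal/mol: this step lies inside that span. A median move of +0.7 kcal/mol is less than the scatter around it: the allowance counts for more than the median; for a next step of this class computed alike, add the class's median to its barrier at M06-2X/def2-TZVP and allow 0.8 kcal/mol either way for the barrier at ωB97M-V/def2-TZVP: in the class itself that held for eight of ten or more of the steps. If nothing is added, this step's barrier at M06-2X/def2-TZVP is 0.9 kcal/mol off the one at ωB97M-V/def2-TZVP; the sum with the median, 47.8 kcal/mol, is 0.2 kcal/mol off, within the allowance. This step is one of the 51 steps counted.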